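On the left of `N#Cc1ccc([C:6]([C:4]2=[C:9]([CH3:1])CCC2)=[O:2])cc1>>N#Cc1ccc(/[C:6](=[C:4]2\CCC[C:9]2=[CH2:1])[OH:2])cc1` stands an enone. O2 is doubly bonded to C6, and C6 carries a benzene ring with a cyano group para to it. The other neighbour of C6 is C4, a member of a five-membered carbon ring. C4 is doubly bonded to C9, the next ring atom, and C9 bears the methyl carbon C1, with H1 among its hydrogens.

Which bonds must change to reach the right side? H1-C1 breaks and H1-O2 forms. Along the chain between those two ends, C1-C9 rises to a double bond and C4-C6 rises to a double bond, while C9-C4 drops to a single bond and C6-O2 drops to a single bond. C1 ends as a methylene end on the ring, and O2 ends as a hydroxyl oxygen on C6.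

As drawn, from left to right, this step is a [1,5] sigmatropic shift of hydrogen from a methyl group, cis to the carbonyl group, to the oxygen of an enone or enal, giving a dienol.

How high is the barrier to this shift, and where does the product lie against the reactant? The saddle point and the minima on both sides were optimised at B3LYP-D3(BJ)/def2-SVP. What follows is electronic energy at B3LYP-D3(BJ)/def2-SVP in the gas phase, with each barrier counted from the reactant at its lowest located minimum, wherever nothing else is named. On these structures the calculation finds a 26.8 kcal/mol barrier above the reactant at its lowest located minimum, in electronic energy at B3LYP-D3(BJ)/def2-SVP in the gas phase. The two ends of the step are separated by a 10.6 kcal/mol reaction energy between the reactant and the product, each at its lowest located minimum, in electronic energy at B3LYP-D3(BJ)/def2-SVP in the gas phase.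

What does another functional give on the same basis set? Every further level here is a single point on the optimised structures, and the next one yields a 29.5 kcal/mol barrier above the reactant at its lowest located minimum, in electronic energy at ωB97X-D/def2-SVP//B3LYP-D3(BJ)/def2-SVP in the gas phase. From B3LYP-D3(BJ)/def2-SVP to ωB97X-D/def2-SVP//B3LYP-D3(BJ)/def2-SVP the barrier, counted from the reactant at its lowest located minimum, rises by 2.7 kcal/mol; both barriers are in electronic energy in the gas phase. For the two ends of the step it gives a 12.3 kcal/mol reaction energy between the reactant and the product, each at its lowest located minimum, in electronic energy at ωB97X-D/def2-SVP//B3LYP-D3(BJ)/def2-SVP in the gas phase.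

And with a triple-zeta basis set from the same family? The saddle point now stands at a 30.6 kcal/mol barrier above the reactant at its lowest located minimum, in electronic energy at ωB97M-V/def2-TZVP//B3LYP-D3(BJ)/def2-SVP in the gas phase. From B3LYP-D3(BJ)/def2-SVP to ωB97M-V/def2-TZVP//B3LYP-D3(BJ)/def2-SVP the barrier, counted from the reactant at its lowest located minimum, rises by 3.8 kcal/mol; both barriers are in electronic energy in the gas phase. The product side comes with an 11.5 kcal/mol reaction energy between the reactant and the product, each at its lowest located minimum, in electronic energy at ωB97M-V/def2-TZVP//B3LYP-D3(BJ)/def2-SVP in the gas phase.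

One level remains, with a functional and a basis set from other families. Here the shift of H1 from C1 to O2 has a 30.3 kcal/mol barrier above the reactant at its lowest located minimum, in electronic energy at M06-2X/6-311+G(d,p)//B3LYP-D3(BJ)/def2-SVP in the gas phase. From B3LYP-D3(BJ)/def2-SVP to M06-2X/6-311+G(d,p)//B3LYP-D3(BJ)/def2-SVP the barrier, counted from the reactant at its lowest located minimum, rises by 3.5 kcal/mol; both barriers are in electronic energy in the gas phase. The last single point puts the two ends of the step at a 9.7 kcal/mol reaction energy between the reactant and the product, each at its lowest located minimum, in electronic energy at M06-2X/6-311+G(d,p)//B3LYP-D3(BJ)/def2-SVP in the gas phase.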